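Read as drawn, the furan `Br[c:7]1[cH:8][cH:9]o[cH:3]1` carries bromine on C7, next to the ring carbon C3 that lies beside the ring oxygen; the other carbon beside that oxygen, C9, has only the unsubstituted C8 as its carbon neighbour. The alkene `O=[N+]([O-])/[CH:5]=[CH:6]/C(F)(F)F` bears the nitro group on C5 and the trifluoromethyl group on C6, on opposite sides of the double bond. In the product `O=[N+]([O-])[C@H:5]1[C@@H:3]2O[C@@H:9]([CH:8]=[C:7]2Br)[C@@H:6]1C(F)(F)F` two new bonds appear: C9-C6 forms and C3-C5 forms. The nitro-bearing carbon thus ends up attached to the furan carbon adjacent to the bromine, and the trifluoromethyl-bearing carbon to the remote one. Along with this, C9-C8 drops to a single bond, C7-C3 drops to a single bond, C6-C5 drops to a single bond, and C8-C7 rises to a double bond, so the oxygen becomes a bridge across a new carbocycle.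

At the saddle point the reacting atoms form a ring of six atoms, and its shape is endo. This saddle point and the minima on both sides of it were optimised at B3LYP-D3(BJ)/def2-SVP in the gas phase; every other level discussed below is a single point on those geometries. What this case can show is limited to a pair of questions. How high is the barrier at the geometry's own level? How far does the number differ when the same stationary points are evaluated at five other levels?

A convention is needed at this point: unless something else is named, an energy here is an electronic energy at B3LYP-D3(BJ)/def2-SVP in the gas phase, and a barrier is counted from the separated molecules.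

The shifts come before the absolute values, beginning with the levels that keep the same exchange-correlation treatment. For the level without the dispersion term, going from B3LYP-D3(BJ)/def2-SVP to B3LYP/6-31G(d)//B3LYP-D3(BJ)/def2-SVP, in electronic energy in the gas phase, raises the barrier, counted from the separated molecules, by 10.0 kcal/mol. With that term kept, going from B3LYP-D3(BJ)/def2-SVP to B3LYP-D3(BJ)/6-31G(d)//B3LYP-D3(BJ)/def2-SVP, in electronic energy in the gas phase, moves the barrier, counted from the separated molecules, by 0.3 kcal/mol, which counts as about the same. On the triple-zeta side, going from B3LYP-D3(BJ)/def2-SVP to B3LYP-D3(BJ)/def2-TZVP//B3LYP-D3(BJ)/def2-SVP, in electronic energy in the gas phase, raises the barrier, counted from the separated molecules, by 5.4 kcal/mol. Two further levels remain. For one of them, going from B3LYP-D3(BJ)/def2-SVP to PBE0-D3(BJ)/def2-TZVP//B3LYP-D3(BJ)/def2-SVP, in electronic energy in the gas phase, raises the barrier, counted from the separated molecules, by 1.1 kcal/mol. For the other, going from B3LYP-D3(BJ)/def2-SVP to ωB97X-D/def2-SVP//B3LYP-D3(BJ)/def2-SVP, in electronic energy in the gas phase, raises the barrier, counted from the separated molecules, by 2.4 kcal/mol.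

As for the barriers themselves, on the geometries optimised at B3LYP-D3(BJ)/def2-SVP, the saddle point's and those of the minima on both sides, the barrier in electronic energy above the separated molecules in the gas phase comes to 7.8 kcal/mol at B3LYP-D3(BJ)/def2-SVP, 17.8 kcal/mol at B3LYP/6-31G(d), 7.5 kcal/mol at B3LYP-D3(BJ)/6-31G(d), 13.1 kcal/mol at B3LYP-D3(BJ)/def2-TZVP, 8.9 kcal/mol at PBE0-D3(BJ)/def2-TZVP and 10.2 kcal/mol at ωB97X-D/def2-SVP.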